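`C=C[C:8](C(=O)OC)=[N+:4]=[N-:3].C[C:9]#[C:6]CO`

Notes to self on this step. The ring to keep in view has five atoms: C8, N4, N3, C9 and C6. Three of them come from one reactant, two from the other. The step as drawn: `C=C[C:8](C(=O)OC)=[N+:4]=[N-:3].C[C:9]#[C:6]CO>>C=C[C@:8]1(C(=O)OC)[N:4]=[N:3][C:9](C)=[C:6]1CO`

As drawn, from left to right, this step is a 1,3-dipolar cycloaddition of a diazo compound to an alkyne.

Reading the left side: C8 carries a vinyl group and the ester group, and it is doubly bonded to N4, which is doubly bonded to the terminal N3. N4 has the formal positive charge, N3 the formal negative one. In the other reactant, C6 and C9 are joined by a triple bond; C9 carries a methyl group and C6 a hydroxymethyl group.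

Reading the right side: C8-C6 and N3-C9 are the two new bonds. C8-N4 drops to a single bond. C6-C9, triple on the left, is drawn double on the right. Going round the drawn ring of the product, the atoms run C8, N4, N3, C9, C6 and back to C8. The vinyl group and the ester group both stay on C8, and the methyl and hydroxymethyl groups sit on the neighbouring ring carbons C9 and C6.

Now the path, starting from the reactant end. The setting, unless another is named: electronic energy, B3LYP-D3(BJ)/def2-SVP, the gas phase, with a barrier measured from the complex of the two partners. By bond order is meant the Wiberg bond order in the IAO basis, by charge the IAO charge. The atoms to watch are C8 and C6 on one side, N3 and C9 on the other. At 4% of the stretch of the path in which the bonds change, the electronic energy at B3LYP-D3(BJ)/def2-SVP in the gas phase is 15.8 kcal/mol above the complex of the two partners, with C8-C6 at 2.61 Å (bond order 0.06), N3-C9 at 2.50 Å (0.07).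

Where does the transition state lie? The transition state lies at 37% of the stretch of the path in which the bonds change. How high does it stand? The climb comes out as a 23.8 kcal/mol barrier at B3LYP-D3(BJ)/def2-SVP in the gas phase, in electronic energy, above the complex of the two partners. Right beside it goes a 26.2 kcal/mol barrier at ωB97M-V/def2-TZVP//B3LYP-D3(BJ)/def2-SVP in the gas phase, in electronic energy, above the complex of the two partners. How far have the bond changes come at that transition state? Judged by how far the bond changes have come at the transition state, 29% on average (under 40% early, over 60% late), the transition state is early; the per cent of the stretch says where it lies on the way, which is another measure. Along the path the bonds change in one stage.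

A note on the ester group at the transition state: it is s-trans, with the carbonyl oxygen on the side of its bond to C8 away from the double bond C8-N4.

Back to C8-C6 and N3-C9, the two bonds that close the ring. At 51% of the stretch of the path in which the bonds change, the electronic energy at B3LYP-D3(BJ)/def2-SVP in the gas phase is 21.0 kcal/mol above the complex of the two partners, with C8-C6 at 2.15 Å (bond order 0.44), N3-C9 at 1.97 Å (0.53). The path goes on beyond the point at 51% of that stretch: the energy there is still 52.2 kcal/mol above the minimum at the product end of the path. The calculation gives a reaction energy of -31.2 kcal/mol at B3LYP-D3(BJ)/def2-SVP in the gas phase, in electronic energy, between the minima at the two ends of the path.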